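On seeing `[CH:5]#[N+:1][CH2-:6].C[C:7]#[C:2]c1cccnc1>>C[C:7]1=[C:2](c2cccnc2)[CH2:6][N:1]=[CH:5]1` the forecaster thought of two pi systems giving way to two sigma bonds.

The step drawn here, read from left to right, is a 1,3-dipolar cycloaddition of a nitrile ylide to an alkyne.

Partner A is `[CH:5]#[N+:1][CH2-:6]`, which bears N1, C5 and C6, and partner B is `C[C:7]#[C:2]c1cccnc1`, which bears C2 and C7.

Read straight off the drawing, partner A has a formal plus charge on N1 and a formal minus charge on C6, and C5 carries one hydrogen. Partner B has a methyl group on C7 and a pyridine ring on C2. Two bonds form: C5 joins C7 and C6 joins C2, and a five-membered ring closes. In the product C2 and C7 share a double bond, N1 is doubly bonded to C5 and singly bonded to C6, and the formal charges are gone.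

The forecaster reasoned that this closure would release a great deal of energy. It concluded that the transition state should come early. The dipole should be bent only a little at that point, and the alkyne should be only slightly distorted. The forecaster pictured C5 as a carbene-like carbon with the electron pair on C6. It reasoned that C5 would engage C7 and send electron density toward C2. The forecaster thought the pyridine ring would take up that density. The forecaster expected C5-C7 to be the shorter forming bond at the transition state. The forecaster reasoned that the aryl group on C2 and the bending of the linear dipole would keep C6-C2 long. The forecaster argued that the free-energy barrier would carry the cost of bringing two molecules together on top of the electronic climb.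

Now the calculation. The path has a single stage. The saddle point carries a single imaginary frequency of 398i cm-1.

How long are the new bonds at the top of the climb? The optimised structure has C5-C7 at 2.34 Å at the transition state; the forecast of 2.20 Å for C5-C7 is 0.14 Å shorter than the calculated value and counts as a hit. The partner bond on the other side of the ring stands as C6-C2 at 2.53 Å. The forecast of 2.50 Å for C6-C2 is 0.03 Å shorter than the calculated value and counts as a hit. The finished ring has C5-C7 at 1.47 Å at the product end of the path and C6-C2 at 1.51 Å.

How far have the bonds come by the saddle point? In what comes next, by bond order is meant the Wiberg bond order in the IAO basis, by charge the IAO charge, at B3LYP-D3(BJ)/def2-SVP. The calculation has C5-C7 with a bond order of 0.25 at the transition state and C6-C2 with a bond order of 0.18. Within the partners it has C7-C2 with a bond order of 2.50 and N1-C6 with a bond order of 1.50. C5-C7 has made 23% of its change in bond order, and C6-C2 has made 18% of its change in bond order. On average the two forming bonds stand at 20% of their change in bond order, with a synchronicity of 0.88 at the transition state. The blind forecast that the transition state would be early holds: the transition state is early.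

What remains is the energy of the step. Unless something else is named, an energy here is a free energy (low modes after Grimme, 1 M) at ωB97M-V/def2-TZVP on geometries from B3LYP-D3(BJ)/def2-SVP in the gas phase, and a barrier is counted from the separated molecules. Over the whole step, the calculation arrives at a reaction energy of -75.0 kcal/mol in free energy (low modes after Grimme, 1 M) between the separate, relaxed molecules of the two sides at ωB97M-V/def2-TZVP//B3LYP-D3(BJ)/def2-SVP in the gas phase. What does bending the partners cost at the saddle point? The 10.4 kcal/mol of electronic energy to distort partner A, the 8.6 kcal/mol of electronic energy to distort partner B and the electronic interaction energy of -11.3 kcal/mol between them add up to the barrier of 7.7 kcal/mol in electronic energy above the separated molecules at B3LYP-D3(BJ)/def2-SVP in the gas phase.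

How high is the climb itself? Keeping the structures of the saddle point and of the minima on both sides as B3LYP-D3(BJ)/def2-SVP gave them, the barrier in free energy (low modes after Grimme, 1 M) above the separated molecules in the gas phase is 19.3 kcal/mol at B3LYP-D3(BJ)/def2-SVP, 22.2 kcal/mol at ωB97X-D/6-311+G(d,p), 21.7 kcal/mol at ωB97X-D/def2-SVP, 23.5 kcal/mol at ωB97X-D/def2-TZVP and 22.0 kcal/mol at ωB97M-V/def2-TZVP. The blind forecast of 16.0 kcal/mol for the barrier in free energy (low modes after Grimme, 1 M) above the separated molecules at ωB97M-V/def2-TZVP//B3LYP-D3(BJ)/def2-SVP in the gas phase lies 6.0 kcal/mol under the calculated value.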